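`c1ccc([N+:4](=[CH2:6])[O-:3])cc1.C[CH:1]=[CH2:7]>>C[C@@H:1]1[CH2:6][N:4](c2ccccc2)[O:3][CH2:7]1`

`c1ccc([N+:4](=[CH2:6])[O-:3])cc1.O=[N+]([O-])[CH:1]=[CH2:7]>>O=[N+]([O-])[C@H:1]1[CH2:6][N:4](c2ccccc2)[O:3][CH2:7]1`

One class holds both reactions shown: taken from left to right as drawn, either one is a 1,3-dipolar cycloaddition of a nitrone to an alkene.

Both the methyl member and the nitro member have the same nitrone on the left-hand side: C6, a methylene carbon, is double-bonded to N4, which bears the phenyl ring and a formal positive charge, and N4 is bonded to O3, which bears a formal negative charge. Beside it stands an alkene, with a double bond C1-C7 between C7, a methylene end, and C1, which bears the one varied group. The right-hand side of each member is a single molecule, a ring of five atoms running O3, N4, C6, C1, C7 and back to O3. This ring has two bonds that the left-hand side lacks: C6-C1 forms, and O3-C7 forms. C6-N4 drops to a single bond, and C1-C7 drops to a single bond; the formal charges on N4 and O3 are gone. The changed group is a methyl group in the methyl member and a nitro group in the nitro member. On the left-hand side it stands on C1, an alkene carbon; on the right-hand side it stands on C1 again, now a ring carbon bonded to C6 and C7. C1 is itself an atom whose bonds change.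

The structures of reactants and products were optimised once, at B3LYP-D3(BJ)/def2-SVP, and both levels use them; a reaction energy is, for both members, the difference between the separate, relaxed molecules of the two sides, left-hand side subtracted from right-hand side; lower means further towards the negative; at 1.0 kcal/mol or less apart, two reaction energies are too close to call; gas phase and electronic energy are common to the four reaction energies. At B3LYP/def2-SVP, -28.8 kcal/mol is computed as the reaction energy of the methyl member, -29.9 kcal/mol as that of the nitro member; the nitro member's reaction energy is the lower of the two, by 1.1 kcal/mol. The reaction energies at B3LYP-D3(BJ)/def2-SVP are -35.7 kcal/mol (the methyl member) and -37.2 kcal/mol (the nitro member), so that the nitro member lies 1.5 kcal/mol lower. On paper, the nitro member's reaction forwards and the methyl member's backwards add up to an exchange, whose energy is the nitro member's reaction energy less the methyl member's. The shifts from B3LYP/def2-SVP to B3LYP-D3(BJ)/def2-SVP are -6.9 kcal/mol (the methyl member) and -7.3 kcal/mol (the nitro member); the difference was -1.1 kcal/mol and becomes -1.5 kcal/mol: a change of 0.4 kcal/mol. Within the class (542 counted pairs from 654 reactions), 0.6 kcal/mol is the median size of a difference's change, 7.2 kcal/mol that of a reaction energy's shift; in eight pairs out of ten the change is 1.2 kcal/mol or less; for the 382 pairs that can be ranked at B3LYP/def2-SVP, the ranking at B3LYP-D3(BJ)/def2-SVP is the same in 344, reversed in 2 and too close to call in 36; this pair is one of the pairs counted for the class. For a pair of the class that was not counted, the difference at B3LYP/def2-SVP is kept as the estimate at B3LYP-D3(BJ)/def2-SVP, with 1.2 kcal/mol either way covering eight cases out of ten; the ranking is kept in 344 of 382 ranked pairs; one reaction energy alone shifts by 7.2 kcal/mol in the median, at least double the 0.6 kcal/mol of a difference; the counts compare one setting with the other and give no verdict on either level. Carried over unchanged, this pair's difference would be off by 0.4 kcal/mol, within the 1.2 kcal/mol allowed; the ranking is the same both times: the nitro member lies lower at B3LYP/def2-SVP and at B3LYP-D3(BJ)/def2-SVP.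

How often such an estimate holds was counted on some computed cases of the class; for further cases it may hold less often.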